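I begin with the bonds of `C1CC1/[CH:1]=[S+:9]/[O-:8].CC(=O)[C:5]#[CH:6]>>CC(=O)[C:5]1=[CH:6][O:8][S:9][C@@H:1]1C1CC1`: C1-C5 forms and O8-C6 forms. C1-S9 drops to a single bond. C5-C6 drops to a double bond. That is my list of changes, and I read it straight off the drawing.

Now the partners, one at a time. The sulfine is `[O-:8]/[S+:9]=[CH:1]/C1CC1`. C1 is its carbon, and C1 carries one hydrogen and the cyclopropyl ring. S9 is bonded to C1 and to O8. As drawn, S9 holds the formal plus charge and O8 the formal minus charge. The alkyne is `[CH:6]#[C:5]C(C)=O`. C5 is the inner alkyne carbon, and it bears the acetyl group. C6 is the terminal carbon, and it keeps its hydrogen.

Next I walk around the product, `CC(=O)[C:5]1=[CH:6][O:8][S:9][C@@H:1]1C1CC1`. C1 is bonded to S9, S9 to O8, O8 to C6, C6 to C5, and C5 back to C1. That is a ring of five atoms. The acetyl group stays on C5 and the cyclopropyl ring stays on C1. Both formal charges are gone. The double bond of the ring lies between C5 and C6. O8 and S9 are joined on both sides of the arrow, so I leave that pair off my list.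

The step drawn here, read from left to right, is a 1,3-dipolar cycloaddition of a sulfine (a thiocarbonyl oxide) to an alkyne.

Three things are open for me. Where on the path does the transition state lie? How high is it? Do the two new bonds change together or one after the other? I will take them in that sequence, walking from the reactant end to the product end.

I fix my terms now. What follows is electronic energy at B3LYP-D3(BJ)/def2-SVP in the gas phase wherever nothing else is named, with each barrier counted from the complex of the two partners. By bond order is meant the Wiberg bond order in the IAO basis.

So, the transition state. The transition state lies at 32% of the stretch of the path in which the bonds change. Judged by how far the bond changes have come, the transition state is early. At that spot I look at the two new bonds and at the height of the climb. At 32% of the stretch of the path in which the bonds change the electronic energy at B3LYP-D3(BJ)/def2-SVP in the gas phase is 13.9 kcal/mol above the complex of the two partners, with C1-C5 at 2.42 Å (bond order 0.23), O8-C6 at 1.92 Å (0.42). The climb comes out as a 13.9 kcal/mol barrier in electronic energy above the complex of the two partners at B3LYP-D3(BJ)/def2-SVP in the gas phase. Right next to it stands a 21.7 kcal/mol barrier in electronic energy above the complex of the two partners at ωB97M-V/def2-TZVP//B3LYP-D3(BJ)/def2-SVP in the gas phase.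

Now the two new bonds, each on its own. Along the path the bonds change in one stage. I mark where each one stands at the midpoint of its change. C1-C5 reaches half of its change at 48% of the stretch of the path in which the bonds change. O8-C6 reaches half of its change at 40% of that stretch.

I walk on to the close of the stretch and look at the same two bonds again. At 100% of the stretch of the path in which the bonds change the electronic energy at B3LYP-D3(BJ)/def2-SVP in the gas phase is 45.7 kcal/mol below the complex of the two partners, with C1-C5 at 1.54 Å (bond order 0.96), O8-C6 at 1.37 Å (1.06). At 100% of that stretch the path is not yet at its end: the energy there lies 18.2 kcal/mol above the minimum at the product end of the path. The calculation gives a reaction energy in electronic energy between the minima at the two ends of the path at B3LYP-D3(BJ)/def2-SVP in the gas phase that comes to -63.9 kcal/mol. Oxidised sulfur needs a larger basis than def2-SVP. On the same geometries the more reliable ωB97M-V/def2-TZVP gives this step a reaction energy of -54.0 kcal/mol.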